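`COc1cccc[c:6]1[O:7]/[CH:8]=[N:2]/C`

Study notes, one saddle point seen at several levels. Start with the drawing. The ring carbon C6 carries O7, and the ring carbon next to C6 carries a methoxy group. O7 links C6 to C8. C8 bears one hydrogen and is double-bonded to N2, and N2 carries a methyl group. Written out, the step is `COc1cccc[c:6]1[O:7]/[CH:8]=[N:2]/C>>COc1cccc[c:6]1[N:2](C)[CH:8]=[O:7]`. As drawn, from left to right, this step is a Chapman rearrangement.

Reading the two sides against each other: C6-N2 forms and C6-O7 breaks. O7-C8 rises to a double bond, and C8-N2 drops to a single bond. So the ring carbon C6 trades its oxygen for a nitrogen, and on the right N2 holds the ring, the methyl group and C8, with C8 double-bonded to O7.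

Both minima and the saddle point between them were optimised at B3LYP-D3(BJ)/def2-SVP; every other level in these notes is a single point on those geometries. What is open: how high is this saddle point at the level that located it? What do the other three levels give on the same structures? By how much, and in which direction, does each one differ from the geometry's own level? What happens to the reaction energy?

Before any energy, the convention for these notes: unless the sentence names something else, read every energy as electronic energy at B3LYP-D3(BJ)/def2-SVP in the gas phase and every barrier as measured from the reactant at its lowest located minimum. The saddle point as located carries a 45.3 kcal/mol barrier at B3LYP-D3(BJ)/def2-SVP in the gas phase, in electronic energy, above the reactant at its lowest located minimum. On those same structures, the first single point brings a 49.8 kcal/mol barrier at M06-2X/def2-TZVP//B3LYP-D3(BJ)/def2-SVP in the gas phase, in electronic energy, above the reactant at its lowest located minimum. The second single point delivers a 46.8 kcal/mol barrier at ωB97M-V/def2-TZVP//B3LYP-D3(BJ)/def2-SVP in the gas phase, in electronic energy, above the reactant at its lowest located minimum. The third comes out with a 47.2 kcal/mol barrier at ωB97X-D/def2-TZVP//B3LYP-D3(BJ)/def2-SVP in the gas phase, in electronic energy, above the reactant at its lowest located minimum.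

Now the reaction energies, kept apart from the barriers. For the two minima as optimised, the calculation has a reaction energy of -22.7 kcal/mol at B3LYP-D3(BJ)/def2-SVP in the gas phase, in electronic energy, between the reactant and the product, each at its lowest located minimum. The first single point on those minima yields a reaction energy of -19.5 kcal/mol at M06-2X/def2-TZVP//B3LYP-D3(BJ)/def2-SVP in the gas phase, in electronic energy, between the reactant and the product, each at its lowest located minimum. The second brings a reaction energy of -20.2 kcal/mol at ωB97M-V/def2-TZVP//B3LYP-D3(BJ)/def2-SVP in the gas phase, in electronic energy, between the reactant and the product, each at its lowest located minimum. The third comes out with a reaction energy of -21.8 kcal/mol at ωB97X-D/def2-TZVP//B3LYP-D3(BJ)/def2-SVP in the gas phase, in electronic energy, between the reactant and the product, each at its lowest located minimum.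

Last, the shifts of the barrier against the geometry's own level, in the same order of levels, for this one saddle point. Going from B3LYP-D3(BJ)/def2-SVP to M06-2X/def2-TZVP//B3LYP-D3(BJ)/def2-SVP, in electronic energy in the gas phase, raises the barrier, counted from the reactant at its lowest located minimum, by 4.5 kcal/mol. For the second single point, going from B3LYP-D3(BJ)/def2-SVP to ωB97M-V/def2-TZVP//B3LYP-D3(BJ)/def2-SVP, in electronic energy in the gas phase, raises the barrier, counted from the reactant at its lowest located minimum, by 1.5 kcal/mol. And for the third, going from B3LYP-D3(BJ)/def2-SVP to ωB97X-D/def2-TZVP//B3LYP-D3(BJ)/def2-SVP, in electronic energy in the gas phase, raises the barrier, counted from the reactant at its lowest located minimum, by 1.9 kcal/mol.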